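`C[N@@+:5](c1ccccc1)([CH2:7][C:4]#[CH:9])[O-:1]>>C[N:5](c1ccccc1)[O:1][CH:9]=[C:4]=[CH2:7]`

`COc1ccc([N@@+:5](C)([CH2:7][C:4]#[CH:9])[O-:1])cc1>>COc1ccc([N:5](C)[O:1][CH:9]=[C:4]=[CH2:7])cc1`

Each of the two reactions drawn here, read from left to right, is a [2,3] shift of propargylamine N-oxides to O-allenyl hydroxylamines.

The one thing that separates the two structures is a methoxy group: the 4-methoxyphenyl member carries it on the ring, at the carbon opposite the one bonded to N5, and the phenyl member has a hydrogen at that spot. Each starting molecule is built around N5, which bears a formal plus charge and four groups: a methyl group, the ring, the oxygen O1 with a formal minus charge, and a propargyl chain running from the methylene carbon C7 through C4 to the terminal alkyne carbon C9. Both reactions make the same change as drawn: C9-O1 forms and C7-N5 breaks. Along the chain, C4-C7 rises to a double bond, and C9-C4, drawn triple in the starting molecule, is drawn double in the product. The ring sits directly on N5, an atom where a bond breaks; the methoxy group stands at the opposite end of that ring, three ring bonds from the carbon on N5. In each product, N5 is neutral and holds three groups: the methyl group, the ring and O1. O1 links N5 to C9 of an allene that runs through C4 to C7, now a methylene end.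

Both levels use one set of geometries, optimised at B3LYP-D3(BJ)/def2-SVP; the kind of energy and the medium stay the same throughout: electronic energy, in the gas phase; the zero of both barriers is the reactant at its lowest located minimum; at 1.0 kcal/mol or less a gap counts as too close to call.

For the phenyl member the barrier at M06-2X/def2-TZVP is 23.8 kcal/mol, for the 4-methoxyphenyl member it is 24.9 kcal/mol; the phenyl member's is the lower by 1.1 kcal/mol.

At ωB97M-V/def2-TZVP, the phenyl member has a barrier of 22.6 kcal/mol and the 4-methoxyphenyl member one of 23.5 kcal/mol; the gap, 0.9 kcal/mol, is too close to call.

With the change of level the phenyl member's barrier moves by -1.2 kcal/mol and the 4-methoxyphenyl member's by -1.4 kcal/mol; the gap, the 4-methoxyphenyl member's barrier less the phenyl member's, goes from +1.1 kcal/mol to +0.9 kcal/mol: a move of 0.2 kcal/mol.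

Over 46 counted pairs, made of 36 reactions of this class, by size, the median move is 1.4 kcal/mol for a barrier and 0.2 kcal/mol for a gap, and eight gaps of ten move by 0.3 kcal/mol or less; the order that is called at M06-2X/def2-TZVP, in 22 pairs, stands at ωB97M-V/def2-TZVP in 18, is turned round in none and is too close to call in 4; this pair is among those counted.

Should a further pair of this class come up, take the gap at M06-2X/def2-TZVP as the estimate of the gap at ωB97M-V/def2-TZVP, usually to within 0.3 kcal/mol; a single barrier is another matter: its median move, 1.4 kcal/mol, is at least twice the gap's, 0.2 kcal/mol; none of these numbers says how accurate either level is.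

Worked on this pair: a move of 0.2 kcal/mol, within the allowance of 0.3 kcal/mol; and the order that is called at M06-2X/def2-TZVP cannot be called at ωB97M-V/def2-TZVP.

How often such an estimate holds was counted on some computed cases of the class; for further cases it may hold less often.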